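A: Start with the bonds. In `CC[CH2:5][N:1]1C[CH2:6]1` two bonds to hydrogen break: C5-H5 breaks at the propyl carbon next to nitrogen, and C6-H6 breaks at a ring carbon. One bond, H5-H6, forms, and the two hydrogens leave as `[H][H]`.

B: And what remains is `CC[CH-:5][N+:1]1=[CH:6]C1`. As drawn, C5 carries a negative charge, N1 a positive one, and N1 is doubly bonded to C6 inside the three-membered ring. Which atoms take part in the transition state?

A: C5, H5, H6, C6 and N1. N1 is bonded to both carbons, so the reacting atoms close a ring of five.

B: Then here are my questions. How do the three bonds stand as the path runs from the reactant end to the product end? Do they change in one stage or in several? Where on that stretch does the transition state lie? And how high is the barrier?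

A: Two conventions are needed for that. For the energies, energies are given in electronic energy at B3LYP-D3(BJ)/def2-SVP in the gas phase, unless something else is named, and a barrier is counted from the minimum at the reactant end of the path. For the bonds, by bond order is meant the Wiberg bond order in the IAO basis.

B: Good. Take a point near the reactant end. What I want to see there is the distance between the two hydrogens and the state of the two bonds that hold them to carbon.

A: The calculation gives that 3% into the stretch of the path in which the bonds change, the electronic energy at B3LYP-D3(BJ)/def2-SVP in the gas phase stands at 29.9 kcal/mol above the minimum at the reactant end of the path; H5-H6 is 1.65 Å long (bond order 0.04), C5-H5 is 1.38 Å long (0.85), C6-H6 is 1.13 Å long (0.90).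

B: Now the manner of the change. Is there any pause on the way?

A: According to the calculation, along the path the bonds change in one stage.

B: Then mark each bond separately. Where does each one pass its midpoint?

A: The calculation finds that C5-H5 is half changed at 32% of the stretch of the path in which the bonds change. For the ring carbon's bond, C6-H6 is half changed at 37% of that stretch, and for the new bond, H5-H6 is half changed at 38% of that stretch.

B: I will leave those three marks as they stand. Where is the top of the path?

A: The calculation finds that the transition state lies at 53% of that stretch. On its character, judged by how far the bond changes have come, the transition state is late.

B: How do the bond at the ring carbon and the new bond between the hydrogens compare at that place?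

A: The calculation says that C6-H6 and H5-H6 are about equally far along at the transition state.

B: Now the height.

A: The path's own level gives a barrier of 79.7 kcal/mol in electronic energy above the minimum at the reactant end of the path at B3LYP-D3(BJ)/def2-SVP in the gas phase. A single-point energy on the same geometries gives a barrier of 88.2 kcal/mol in electronic energy above the minimum at the reactant end of the path at ωB97M-V/def2-TZVP//B3LYP-D3(BJ)/def2-SVP in the gas phase.

B: One place is left, the product end. There I want to look at the departing pair of hydrogens, at their distances from C5 and C6, and at the energy.

A: The calculation gives that 99% into the stretch of the path in which the bonds change, the electronic energy at B3LYP-D3(BJ)/def2-SVP in the gas phase stands at 73.6 kcal/mol above the minimum at the reactant end of the path; H5-H6 is 0.79 Å long (bond order 0.91), C5-H5 is 2.51 Å long (0.04), C6-H6 is 2.13 Å long (0.08).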